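Here is the drawing the forecaster saw, and you should read it the same way: `FC(F)(F)[C:2]#[N+:5][O-:9].C1CC1[C:3]#[CH:4]>>FC(F)(F)[c:2]1[n:5][o:9][c:3](C2CC2)[cH:4]1`. What caught its eye first? The forecaster reasoned that the trifluoromethyl group would pull electron density out of the nitrile oxide and leave C2 strongly electrophilic.

Before we follow that thought, read the drawing with care. The step drawn here, read from left to right, is a 1,3-dipolar cycloaddition of a nitrile oxide to an alkyne. Partner A is `[O-:9][N+:5]#[C:2]C(F)(F)F`, which bears C2, N5 and O9, and partner B is `[CH:4]#[C:3]C1CC1`, which bears C3 and C4. In the drawing, C2 is triply bonded to N5, and N5 carries O9, which bears the negative formal charge. C3 and C4 share the triple bond of the other molecule, C4 has a hydrogen, and the cyclopropyl group stands on C3. Two bonds form, C2-C4 and O9-C3, and they close a five-membered ring that holds C2, N5, O9, C3 and C4.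

Now back to the forecaster. It judged that the cyclopropyl group would act as a mild donor and raise the density at C4. The forecaster reasoned that the two substituents should ease the barrier, and it thought that counting from the weakly bound complex of the two partners would add some height back. The forecaster concluded with one figure for that barrier.

How would the saddle point look? The forecaster reasoned that both linear partners would distort little on the way up. It expected a strong release of energy as the ring formed, so the transition state should sit early, with long forming bonds. The forecaster concluded with a length for each forming bond.

Three questions now stand open for you: how high is the barrier, how long are the forming bonds, and where on the path does the transition state sit?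

Let us turn to the calculation. What follows is electronic energy at ωB97M-V/def2-TZVP on geometries from B3LYP-D3(BJ)/def2-SVP in the gas phase, with each barrier counted from the complex of the two partners, wherever nothing else is named. The path has a single stage, with a saddle point carrying a single imaginary frequency of 405i cm-1. How much energy separates the two ends of the path? For the whole step you get a reaction energy of -88.9 kcal/mol in electronic energy between the minima at the two ends of the path at ωB97M-V/def2-TZVP//B3LYP-D3(BJ)/def2-SVP in the gas phase. And how high is the pass between them? The barrier in electronic energy above the complex of the two partners in the gas phase, always with the saddle point and the minima on both sides as optimised at B3LYP-D3(BJ)/def2-SVP, comes to 12.7 kcal/mol at B3LYP-D3(BJ)/def2-SVP, 10.7 kcal/mol at B3LYP-D3(BJ)/6-31G(d), 13.0 kcal/mol at B3LYP-D3(BJ)/def2-TZVP, 16.8 kcal/mol at ωB97X-D/def2-TZVP and 15.9 kcal/mol at ωB97M-V/def2-TZVP. The blind forecast of 13.0 kcal/mol for the barrier in electronic energy above the complex of the two partners at ωB97M-V/def2-TZVP//B3LYP-D3(BJ)/def2-SVP in the gas phase lies 2.9 kcal/mol under the calculated value.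

Now look at the geometry of that saddle point. Take the new bond at C4. In the optimised structure you find C2-C4 at 2.18 Å at the transition state, against C2-C4 at 1.42 Å at the product end of the path. The blind forecast of 2.15 Å for C2-C4 at the transition state is 0.03 Å shorter than the calculated value and counts as a hit.

Now the oxygen end: the same structure has O9-C3 at 2.63 Å, against O9-C3 at 1.35 Å at the product end of the path. The blind forecast of 2.45 Å for O9-C3 at the transition state is 0.18 Å shorter than the calculated value.

What does the motion across the saddle point do with these two bonds? Of the stretching of the two forming bonds in the imaginary mode, C2-C4 makes up 77%.

One more question remains, and it needs a definition. Bond orders are Wiberg bond orders in the IAO basis and charges are IAO charges, at B3LYP-D3(BJ)/def2-SVP. With that in hand, where do the bonds stand? The saddle point shows a C2-C4 bond order of 0.27 at the transition state and an O9-C3 bond order of 0.14. The bonds already present in the partners show an N5-O9 bond order of 1.48, a C2-N5 bond order of 2.09 and a C4-C3 bond order of 2.59. Put on a common scale, C2-C4 stands at 22% of its change in bond order, and O9-C3 stands at 12% of its change in bond order. The two forming bonds have made 17% of their change in bond order on average. The blind forecast that the transition state would be early holds: the transition state is early.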